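`C[C@H]1[C@H](C(=O)N(C)C)[C@@H:3]2[C:5](=O)[O:7][C@H:9]1[CH:2]=[CH:8]2>>O=[C:5]=[O:7].C[C@H]1[C@H](C(=O)N(C)C)[CH:3]=[CH:8][CH:2]=[CH:9]1`

`C[C@H]1[C@H](C=O)[C@@H:3]2[C:5](=O)[O:7][C@H:9]1[CH:2]=[CH:8]2>>O=[C:5]=[O:7].C[C@H]1[C@H](C=O)[CH:3]=[CH:8][CH:2]=[CH:9]1`

One class holds both reactions shown: taken from left to right as drawn, either one is a retro-Diels-Alder loss of carbon dioxide from the bicyclic adduct of a 2-pyrone and an alkene.

The dimethylcarbamoyl member and the formyl member start from the same bicyclic frame on the left-hand side: C3 and C9 are the bridgeheads, joined by three two-atom bridges. One bridge is the carbonyl carbon C5 with the ring oxygen O7, with C5 bonded to C3 and O7 bonded to C9. The second is the double bond between C8 and C2, with C8 bonded to C3 and C2 bonded to C9. The third is a pair of saturated ring carbons: the one bonded to C9 bears a methyl group, and the one bonded to C3 bears the group that differs.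

The right-hand side of each reaction holds two molecules: carbon dioxide, which contains C5 and O7, and a six-membered ring with two double bonds. C3-C5 breaks. C9-O7 breaks. C3-C8 rises to a double bond. C2-C9 rises to a double bond. O7-C5 rises to a double bond. C8-C2 drops to a single bond.

The dimethylcarbamoyl member carries a carbonyl carbon bearing a nitrogen with two methyl groups. In the formyl member, that carbonyl carbon bears a hydrogen. On the left-hand side, this group stands on the ring carbon next to bridgehead C3. On the right-hand side, it stands on that same ring carbon, next to C3, the outer atom of the C3-C8 double bond.

Reaction energies are ranked with their signs, the more negative being the lower, and not ranked at 1.0 kcal/mol or less apart; one definition serves both members: right-hand side less left-hand side, taken between the separate, relaxed molecules of the two sides; the four reaction energies are electronic energies, computed at B3LYP-D3(BJ)/def2-SVP; the structures of reactants and products were optimised once, in the gas phase, and both media use them.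

In the gas phase, -2.9 kcal/mol is computed as the reaction energy of the dimethylcarbamoyl member, -3.7 kcal/mol as that of the formyl member; neither is named as the lower, since 0.8 kcal/mol is too close to call.

The dimethylcarbamoyl member's reaction energy in a conductor-like polarizable continuum model of toluene amounts to -0.6 kcal/mol, the formyl member's to -1.7 kcal/mol, so that the formyl member lies 1.1 kcal/mol lower.

The difference, the formyl member's reaction energy less the dimethylcarbamoyl member's, is itself a reaction energy: that of a formal exchange, the formyl member's reaction run forwards and the dimethylcarbamoyl member's run backwards.

Putting the conductor-like model of toluene in place of the gas phase shifts the dimethylcarbamoyl member's reaction energy by +2.3 kcal/mol and the formyl member's by +2.0 kcal/mol; the difference was -0.8 kcal/mol and becomes -1.1 kcal/mol: a change of 0.3 kcal/mol.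

The count for this class covers 107 pairs built from 109 reactions: by size, reaction energies shift by 1.9 kcal/mol in the median and differences change by 0.3 kcal/mol; eight in ten differences change by no more than 0.5 kcal/mol; 50 pairs can be ranked in the gas phase, and in the conductor-like model of toluene the ranking is unchanged in 45, reversed in none and lost, as too close, in 5; this pair was itself counted for the class.

For one more pair from the class, estimate the difference in the conductor-like model of toluene by the one in the gas phase; eight times out of ten the two lie within 0.5 kcal/mol; of the 50 ranked pairs the ranking survives in 45; a difference changes by 0.3 kcal/mol in the median, a reaction energy on its own shifts by 1.9 kcal/mol: at least twice as much; whether the continuum model is right in itself, these counts do not say.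

This pair's own difference changes by 0.3 kcal/mol between the two settings, within the rule's 0.5 kcal/mol; in the gas phase no lower member can be named, while in the conductor-like model of toluene the formyl member lies lower.

How often such an estimate holds was counted on some computed cases of the class; for further cases it may hold less often.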